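In `CO[C:2](=[CH2:3])[O:9][CH2:7][C:8](c1cccc(Cl)c1)=[CH2:5]>>CO[C:2]([CH2:3][CH2:5][C:8](c1cccc(Cl)c1)=[CH2:7])=[O:9]`, the bond C3-C5 has to form and the bond O9-C7 has to break. The drawings ask for more: C2-O9 rises to a double bond and C7-C8 rises to a double bond, while C3-C2 drops to a single bond and C8-C5 drops to a single bond. The methoxy group stays on C2, which ends up in the ester group, and the chlorophenyl ring stays on C8. The step drawn here, read from left to right, is a Claisen-type [3,3]-sigmatropic rearrangement of an allyl vinyl or allyl aryl ether, sulfide or amine.

What must be known before any energy can be read? The structures behind it. The saddle point and the minima on both sides were optimised at B3LYP-D3(BJ)/def2-SVP, and every other level here is a single point on those structures. At that saddle point the reacting atoms C3, C2, O9, C7, C8 and C5 form a ring of six atoms, in a boat shape. Two questions stay open: how high is the barrier at the geometry's own level, and how far does the number differ at other levels?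

What follows is electronic energy at B3LYP-D3(BJ)/def2-SVP in the gas phase, with each barrier counted from the reactant at its lowest located minimum, wherever nothing else is named. For the first question, the calculation gives a barrier of 21.5 kcal/mol at B3LYP-D3(BJ)/def2-SVP in the gas phase, in electronic energy, above the reactant at its lowest located minimum. The whole step comes to a reaction energy of -36.7 kcal/mol at B3LYP-D3(BJ)/def2-SVP in the gas phase, in electronic energy, between the reactant and the product, each at its lowest located minimum.

What part of that barrier belongs to the dispersion term? The next level differs from the geometry's own by that term alone. It yields a barrier of 25.0 kcal/mol at B3LYP/def2-SVP//B3LYP-D3(BJ)/def2-SVP in the gas phase, in electronic energy, above the reactant at its lowest located minimum. For the whole step, this calculation has a reaction energy of -33.7 kcal/mol at B3LYP/def2-SVP//B3LYP-D3(BJ)/def2-SVP in the gas phase, in electronic energy, between the reactant and the product, each at its lowest located minimum. At B3LYP-D3(BJ)/def2-SVP, in electronic energy, the D3(BJ) dispersion term lowers the barrier, counted from the reactant at its lowest located minimum, by 3.5 kcal/mol.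

What happens when the functional changes and the basis set stays? One such level yields a barrier of 23.7 kcal/mol at PBE0-D3(BJ)/def2-SVP//B3LYP-D3(BJ)/def2-SVP in the gas phase, in electronic energy, above the reactant at its lowest located minimum. Its figure for the whole step is a reaction energy of -38.0 kcal/mol at PBE0-D3(BJ)/def2-SVP//B3LYP-D3(BJ)/def2-SVP in the gas phase, in electronic energy, between the reactant and the product, each at its lowest located minimum. With B3LYP-D3(BJ)/def2-SVP as the reference, PBE0-D3(BJ)/def2-SVP//B3LYP-D3(BJ)/def2-SVP gives a barrier, counted from the reactant at its lowest located minimum, that is 2.2 kcal/mol higher, in electronic energy in the gas phase.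

And with that functional kept and the basis set changed? The calculation now has a barrier of 22.6 kcal/mol at PBE0-D3(BJ)/def2-TZVP//B3LYP-D3(BJ)/def2-SVP in the gas phase, in electronic energy, above the reactant at its lowest located minimum. Beside it stands a reaction energy of -37.0 kcal/mol at PBE0-D3(BJ)/def2-TZVP//B3LYP-D3(BJ)/def2-SVP in the gas phase, in electronic energy, between the reactant and the product, each at its lowest located minimum. With B3LYP-D3(BJ)/def2-SVP as the reference, PBE0-D3(BJ)/def2-TZVP//B3LYP-D3(BJ)/def2-SVP gives a barrier, counted from the reactant at its lowest located minimum, that is 1.1 kcal/mol higher, in electronic energy in the gas phase.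

A further functional can be tried on the original basis set. It yields a barrier of 27.0 kcal/mol at ωB97X-D/def2-SVP//B3LYP-D3(BJ)/def2-SVP in the gas phase, in electronic energy, above the reactant at its lowest located minimum. The step as a whole comes out with a reaction energy of -38.7 kcal/mol at ωB97X-D/def2-SVP//B3LYP-D3(BJ)/def2-SVP in the gas phase, in electronic energy, between the reactant and the product, each at its lowest located minimum. With B3LYP-D3(BJ)/def2-SVP as the reference, ωB97X-D/def2-SVP//B3LYP-D3(BJ)/def2-SVP gives a barrier, counted from the reactant at its lowest located minimum, that is 5.5 kcal/mol higher, in electronic energy in the gas phase.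

One level remains, and it differs from the geometry's own in both functional and basis set. What does it give? Its barrier entry is a barrier of 26.7 kcal/mol at M06-2X/6-311+G(d,p)//B3LYP-D3(BJ)/def2-SVP in the gas phase, in electronic energy, above the reactant at its lowest located minimum. For the whole step it has a reaction energy of -36.1 kcal/mol at M06-2X/6-311+G(d,p)//B3LYP-D3(BJ)/def2-SVP in the gas phase, in electronic energy, between the reactant and the product, each at its lowest located minimum. With B3LYP-D3(BJ)/def2-SVP as the reference, M06-2X/6-311+G(d,p)//B3LYP-D3(BJ)/def2-SVP gives a barrier, counted from the reactant at its lowest located minimum, that is 5.2 kcal/mol higher, in electronic energy in the gas phase.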